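Which bonds have to be made and broken in `CCO[C:3]1=[CH:5][C@H:7]([B:4](C)C)[CH:2]=[CH:6]1>>CCO[C:3]1=[CH:6][C@@H:2]([B:4](C)C)[CH:7]=[CH:5]1`? B4-C2 has to form and B4-C7 has to break. The step drawn here, read from left to right, is a [1,5]-sigmatropic shift of a boryl group around a cyclopentadiene ring. The two sides of this step are mirror images of one molecule, which a drawing without stereo marks does not show: the step is degenerate. What is the reactant? You are looking at a five-membered carbon ring with two double bonds, C3-C5 and C2-C6. C3 carries an ethoxy group through its oxygen. C7 is the one ring carbon outside both double bonds, and it carries a hydrogen and the boron atom B4. B4 bears two methyl groups. C2 is the ring neighbour of C7 and carries a hydrogen of its own. And what is new in the product? C2 now bears B4 beside its hydrogen and stands outside both double bonds, while C7 bears a hydrogen alone. C7-C5 rises to a double bond, and C6-C3 rises to a double bond. C2-C6 drops to a single bond, and C3-C5 drops to a single bond. The geometries come from B3LYP-D3(BJ)/def2-SVP; the barriers, electronic energies in the gas phase, count from the reactant at its lowest located minimum. Between B3LYP/def2-SVP and B3LYP-D3(BJ)/def2-SVP this step's barrier moves by -0.6 kcal/mol: from 9.5 kcal/mol to 8.9 kcal/mol. That move has a median of +0.1 kcal/mol in its class (92 steps computed alike) and runs from -0.9 kcal/mol to +0.8 kcal/mol in eight of ten: this step lies inside that span. Little comes from the class's median move, +0.1 kcal/mol, so look to the allowance; the barrier at B3LYP-D3(BJ)/def2-SVP of a next step computed alike is estimated by its barrier at B3LYP/def2-SVP with the class's median added, give or take 1.0 kcal/mol: eight of ten or more of the counted steps lay inside. With no median added, this step's two barriers, 9.5 kcal/mol and 8.9 kcal/mol, are 0.6 kcal/mol apart; the sum comes to 9.6 kcal/mol with the median, 0.7 kcal/mol away: within the allowance; on this step the median added makes the miss larger, not smaller. This step does not belong to the 92 steps counted.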